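Note to self on the acyl shift pair. What sits where in `C[C:4](=O)[O:9]/[CH:6]=[C:8](/CC#N)[C:3](C)=[O:7]>>C[C:4](=O)[O:7]/[C:3](C)=[C:8](/CC#N)[CH:6]=[O:9]`: the acetyl carbon C4 is bonded to O9, O9 to C6, C6 is double-bonded to C8, and C8 holds C3, a ketone carbon with a methyl group and the oxygen O7. O7-C4 forms and O9-C4 breaks, moving the acetyl group from one oxygen to the other. C8-C6 drops to a single bond and C3-C8 rises to a double bond, while C6-O9 rises to a double bond and O7-C3 drops to a single bond. This is the cyanomethyl member, with `C[C:4](=O)[O:9]/[CH:6]=[C:8](/CC#N)[C:3](C)=[O:7]` as reactant. The one change: the group on C8 becomes cyclopropyl in `C[C:4](=O)[O:9]/[CH:6]=[C:8](\[C:3](C)=[O:7])C1CC1`. C8 is in neither O7-C4 nor O9-C4; it stands between C3 and C6, the two carbons that carry those oxygens.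

The forecaster reasoned that negative charge would build over O9, C6, C8, C3 and O7 while the acetyl fragment would turn electron-poor. A group that withdraws electron density from C8 should stabilise that charge, and one that donates should destabilise it. The cyanomethyl group was thought to withdraw through its methylene. The forecaster expected the cyclopropyl group to donate somewhat and to press on the flanking ends. Both effects should be small since the group would stand off the atoms whose bonds form or break. The forecaster expected the cyanomethyl member to have the lower barrier, and the forecaster guessed a gap between the two.

Energies are given in electronic energy at ωB97M-V/def2-TZVP//B3LYP-D3(BJ)/def2-SVP in the gas phase, unless something else is named, and a barrier is counted from the reactant at its lowest located minimum. On the ranking of the two: the blind forecast that the cyanomethyl member would have the lower barrier does not hold: the barrier in electronic energy above the reactant at its lowest located minimum at ωB97M-V/def2-TZVP//B3LYP-D3(BJ)/def2-SVP in the gas phase for the cyclopropyl member, 16.5 kcal/mol, is lower than that for the cyanomethyl member, 20.0 kcal/mol. The blind forecast of 1.2 kcal/mol for the gap by which the cyanomethyl member would lie below the other, both barriers taken in electronic energy above the reactant at its lowest located minimum at ωB97M-V/def2-TZVP//B3LYP-D3(BJ)/def2-SVP in the gas phase, came out 4.7 kcal/mol too large. Side by side, the barrier in electronic energy above the reactant at its lowest located minimum at ωB97M-V/def2-TZVP//B3LYP-D3(BJ)/def2-SVP in the gas phase of the cyclopropyl member lies 3.5 kcal/mol below that of the cyanomethyl member.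

Now the saddle points. The optimised structure of the cyanomethyl member holds the acetyl carbon C4 between its two oxygens: O7-C4 at the transition state of the cyanomethyl member, 1.76 Å, and O9-C4, 1.78 Å, are about the same. The cyclopropyl partner comes next, with the same two bonds: O7-C4 at the transition state of the cyclopropyl member, 1.73 Å, and O9-C4, 1.76 Å, are about the same. For how far the bonds have come, by bond order is meant the Wiberg bond order in the IAO basis, at B3LYP-D3(BJ)/def2-SVP. Setting both members beside each other, the two members are about the same in the O7-C4 distance, the O9-C4 distance, the share of its change in bond order that O7-C4 has made and the share of its change in bond order that O9-C4 has made, all at the transition state. On position along the path, the transition state is central in both members.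

Where the step ends: the reaction energy in electronic energy between the separate, relaxed molecules of the two sides at ωB97M-V/def2-TZVP//B3LYP-D3(BJ)/def2-SVP in the gas phase for the cyanomethyl member, 3.8 kcal/mol, is higher than that for the cyclopropyl member, 2.0 kcal/mol. Back to the barriers once more, now with the method that made the geometries: the barrier in electronic energy above the reactant at its lowest located minimum at B3LYP-D3(BJ)/def2-SVP in the gas phase for the cyclopropyl member, 15.4 kcal/mol, is lower than that for the cyanomethyl member, 18.0 kcal/mol.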